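The ethylthio member: `CCS[B:4](SCC)[CH2:9][C:1](C)=[O:3]>>CCS[B:4](SCC)[O:3][C:1](C)=[CH2:9]`

The methylthio member: `CS[B:4](SC)[CH2:9][C:1](C)=[O:3]>>CS[B:4](SC)[O:3][C:1](C)=[CH2:9]`

Read from left to right, both reactions drawn here are of one class: each is a 1,3-shift of boron from carbon to oxygen in an alpha-boryl ketone.

The single change between the two structures is the alkyl end of the two thio groups on B4: ethyl on each sulfur in the ethylthio member, methyl on each sulfur in the methylthio member. Note to self: the thio group sits directly on B4, an atom that gains one bond and loses another in the reaction, and both sulfur atoms stay on B4 from start to finish. The alkyl ends stand one atom further off, on sulfur. Apart from that, the two reactants are drawn alike. B4 carries the two thio groups and the methylene carbon C9; C9 is bonded to the carbonyl carbon C1, and C1 carries a methyl group and the carbonyl oxygen O3. So boron stands on the carbon next to the ketone. In both reactions the B4-O3 bond forms and the B4-C9 bond breaks. C1-O3 drops to a single bond and C9-C1 rises to a double bond. Each product has B4 bonded to the two thio groups and O3, with O3 on C1, and C1 carrying the methyl group and the double bond to the methylene end C9.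

No structure is optimised anew in the solvent model: the geometries are the gas-phase ones; the two barriers have the same kind of zero: the reactant at its lowest located minimum; no lower barrier is named where the two lie within 1.0 kcal/mol; every barrier below is an electronic energy at B3LYP-D3(BJ)/def2-SVP. For the ethylthio member the barrier in the gas phase is 25.9 kcal/mol, for the methylthio member it is 27.7 kcal/mol: the two lie 1.8 kcal/mol apart, and the ethylthio member has the lower barrier. In a conductor-like polarizable continuum model of toluene the barrier is 25.4 kcal/mol for the ethylthio member and 26.6 kcal/mol for the methylthio member, a gap of 1.2 kcal/mol with the ethylthio member as the lower. The change from the gas phase to the conductor-like model of toluene moves the ethylthio member's barrier by -0.5 kcal/mol and the methylthio member's by -1.1 kcal/mol; with its sign, as the methylthio member's barrier less the ethylthio member's, the gap reads +1.8 kcal/mol and then +1.2 kcal/mol: a move of 0.6 kcal/mol. Taking the counted pairs of the class together, 30 pairs of 35 reactions, a barrier's move has a median size of 0.5 kcal/mol, a gap's move one of 0.3 kcal/mol, and eight of ten gaps move by no more than 0.8 kcal/mol; the order that is called in the gas phase, in 23 pairs, stands in the conductor-like model of toluene in 22, is turned round in none and is too close to call in 1; the class's count takes in this pair too. Where a further pair of the class comes in, the gap in the gas phase carries over to the conductor-like model of toluene as it is, within 0.8 kcal/mol in eight cases of ten; the barriers themselves move somewhat further: 0.5 kcal/mol in the median against 0.3 kcal/mol, less than twice as far; how true the continuum model is lies outside these numbers. This pair's gap moves by 0.6 kcal/mol, within the allowance of 0.8 kcal/mol; the pair's order holds: the ethylthio member has the lower barrier in the gas phase and in the conductor-like model of toluene.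

How often such an estimate holds was counted on some computed cases of the class; for further cases it may hold less often.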